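How high a barrier separates this aryl radical from the ring it can close onto its own allyl group? The step as drawn is `[c:5]1c(OC[CH:9]=[CH2:4])c(cc(c1)C(CCC)(CCC)c1[nH]c(C(=O)OCC)cc1)C>>c1c(C(=O)OCC)[nH]c(c1)C(c1cc(C)c2OC[C@H:9]([c:5]2c1)[CH2:4])(CCC)CCC`. Read left to right, the step is a five-membered ring closure by an aryl radical onto an allyl group.

Start with the structures. In the reactant, C5 is the radical carbon of the aryl ring. It lies between a ring carbon bearing hydrogen and the ring carbon that carries the oxygen. That oxygen holds a methylene group, and this methylene holds C9, which bears one hydrogen and a double bond to C4, a terminal methylene. Elsewhere on the ring are a methyl group, next to the oxygen-bearing carbon, and, para to the oxygen, a quaternary carbon with two propyl groups and a pyrrole ring that carries an ethyl ester.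

One bond forms, C9-C5, and C4-C9 turns into a single bond. In the product, C4 is the radical carbon, a methylene outside the new ring.

How far apart are C9 and C5 at the saddle, and how long is the double bond there? The optimised saddle point has C9-C5 of length 2.31 Å in the transition state beside C4-C9 measuring 1.34 Å at the transition state. The reactant has C4-C9 of length 1.32 Å at the reactant end of the path. The product has C4-C9 measuring 1.48 Å at the path's end and a C9-C5 distance of 1.52 Å at the path's end.

Now for the energy: numbers mean gas-phase free energy (low modes treated after Grimme, at 298 K and 1 atm), measured from the minimum on the reactant side. The neural network potential OrbMol v2 produced both energies and geometries. How high is the climb to that transition state? This step carries a barrier of 3.0 kcal/mol. And how do the two sides of the step compare? The step has a -33.6 kcal/mol reaction energy, between the two end minima. The path was traced from one starting conformer. The potential imitates ωB97M-V in def2-TZVPD.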